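How high is the barrier for this step, and how far does that number differ from level to level?

Take the drawing first: `CC(=O)[CH:1]=[N+:3]=[N-:2].C[C:8](C1CC1)=[S:4]>>CC(=O)[C@H:1]1[N:3]=[N:2][C@@:8](C)(C2CC2)[S:4]1`. On the left, C1 carries a hydrogen and an acetyl group, and it is bonded to N3, which in turn is bonded to the end atom N2. In the other molecule, C8 carries a methyl group and a cyclopropyl ring, and it is double-bonded to S4. On the right, C1-S4 and N2-C8 are the two new bonds. C1-N3 drops to a single bond, and S4-C8 drops to a single bond. At the saddle point the reacting atoms form a ring of five atoms.

The step drawn here, read from left to right, is a 1,3-dipolar cycloaddition of a diazo compound to a thiocarbonyl group.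

The saddle point and the minima on both sides were optimised at B3LYP-D3(BJ)/def2-SVP, and every other level is a single point on those geometries. What does each level give for the barrier? And how far does each one stand from the geometry's own level?

The level is B3LYP-D3(BJ)/def2-SVP in the gas phase and the energies are given in electronic energy, unless something else is named; a barrier is counted from the separated molecules. For the barrier of this step, keeping the structures of the saddle point and of the minima on both sides as B3LYP-D3(BJ)/def2-SVP gave them, the barrier in electronic energy above the separated molecules in the gas phase is 7.3 kcal/mol at B3LYP-D3(BJ)/def2-SVP, 16.5 kcal/mol at B3LYP/6-31G(d), 11.3 kcal/mol at B3LYP-D3(BJ)/def2-TZVP, 6.1 kcal/mol at PBE0-D3(BJ)/def2-SVP, 9.6 kcal/mol at PBE0-D3(BJ)/def2-TZVP and 15.2 kcal/mol at ωB97X-D/def2-TZVP.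

Now the reaction energies. For the step as drawn, the calculation arrives at a -17.6 kcal/mol reaction energy in electronic energy between the separate, relaxed molecules of the two sides at B3LYP-D3(BJ)/def2-SVP in the gas phase, and next to it at a -10.2 kcal/mol reaction energy in electronic energy between the separate, relaxed molecules of the two sides at B3LYP/6-31G(d)//B3LYP-D3(BJ)/def2-SVP in the gas phase. Then come a -13.4 kcal/mol reaction energy in electronic energy between the separate, relaxed molecules of the two sides at B3LYP-D3(BJ)/def2-TZVP//B3LYP-D3(BJ)/def2-SVP in the gas phase and a -24.3 kcal/mol reaction energy in electronic energy between the separate, relaxed molecules of the two sides at PBE0-D3(BJ)/def2-SVP//B3LYP-D3(BJ)/def2-SVP in the gas phase. The remaining two levels give a -21.9 kcal/mol reaction energy in electronic energy between the separate, relaxed molecules of the two sides at PBE0-D3(BJ)/def2-TZVP//B3LYP-D3(BJ)/def2-SVP in the gas phase and a -19.2 kcal/mol reaction energy in electronic energy between the separate, relaxed molecules of the two sides at ωB97X-D/def2-TZVP//B3LYP-D3(BJ)/def2-SVP in the gas phase.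

Now the shifts, each one measured against the geometry's own level and taken in the same order as the barriers. The first two stay with the family name of that level. For the barrier of this step, in electronic energy in the gas phase, the change from B3LYP-D3(BJ)/def2-SVP to B3LYP/6-31G(d)//B3LYP-D3(BJ)/def2-SVP raises the barrier, counted from the separated molecules, by 9.2 kcal/mol. Next, in electronic energy in the gas phase, the change from B3LYP-D3(BJ)/def2-SVP to B3LYP-D3(BJ)/def2-TZVP//B3LYP-D3(BJ)/def2-SVP raises the barrier, counted from the separated molecules, by 4.0 kcal/mol.

The following two levels share a second family name. Here, in electronic energy in the gas phase, the change from B3LYP-D3(BJ)/def2-SVP to PBE0-D3(BJ)/def2-SVP//B3LYP-D3(BJ)/def2-SVP lowers the barrier, counted from the separated molecules, by 1.2 kcal/mol. Next, in electronic energy in the gas phase, the change from B3LYP-D3(BJ)/def2-SVP to PBE0-D3(BJ)/def2-TZVP//B3LYP-D3(BJ)/def2-SVP raises the barrier, counted from the separated molecules, by 2.3 kcal/mol.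

One level with a third name remains. For this saddle point, in electronic energy in the gas phase, the change from B3LYP-D3(BJ)/def2-SVP to ωB97X-D/def2-TZVP//B3LYP-D3(BJ)/def2-SVP raises the barrier, counted from the separated molecules, by 7.9 kcal/mol.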